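Question: which bonds change in this step, and how high is its barrier? As drawn in `C[C@:8]1([CH:5]=O)[CH:9]=[CH:6][CH:1]=[C:4]1c1ccc([N+](=O)[O-])cc1>>C[C:8]1=[CH:9][CH:6]=[CH:1][C@@:4]1(c1ccc([N+](=O)[O-])cc1)[CH:5]=O`, the ring carbon C8 carries a methyl group and a formyl group, whose carbon is C5, and its ring neighbour C4 carries a nitrophenyl group with the nitro group para to the ring. As drawn, from left to right, this step is a [1,5]-sigmatropic shift of an acyl group around a cyclopentadiene ring.

The ring of the reactant has five carbons. Going round it, the atoms are C8, C9, C6, C1 and C4. C8 is the one saturated ring atom, a quaternary stereocentre bonded to C9, C4, the methyl carbon and C5. The other four ring atoms make up the diene: a double bond joins C9 and C6, a second joins C1 and C4, and a single bond joins C6 and C1. C9, C6 and C1 each bear one hydrogen, and C4 bears none.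

Two bonds at C5 change: C5-C8 breaks and C5-C4 forms. The formyl group keeps its hydrogen and its carbon-oxygen double bond in both structures. Four ring bonds change their order. C4-C1 drops to a single bond and C6-C9 drops to a single bond, while C8-C9 rises to a double bond and C1-C6 rises to a double bond. The ring bond joining the two carbons that exchange the formyl group is single on both sides.

In the product the saturated stereocentre is C4, which bears the formyl and nitrophenyl groups, and C8, with its methyl group, is now an end of the diene.

Geometries from B3LYP-D3(BJ)/def2-SVP; on them electronic energies in the gas phase, barriers from the reactant at its lowest located minimum. The barrier of this step: 17.2 kcal/mol at B3LYP/def2-SVP; 17.5 kcal/mol at B3LYP-D3(BJ)/def2-SVP; the move, +0.3 kcal/mol. Its class, 136 steps computed alike, has a median of +0.4 kcal/mol for that change, with eight of ten from -0.3 kcal/mol to +1.2 kcal/mol: this step lies inside that span. Between B3LYP/def2-SVP and B3LYP-D3(BJ)/def2-SVP the class's median move is small, +0.4 kcal/mol: on a next step of this class computed alike it is the allowance that counts: 0.8 kcal/mol around the barrier at B3LYP/def2-SVP with the median added, as in eight of ten or more of these steps. On this step itself 17.2 kcal/mol with the median added gives 17.6 kcal/mol, 0.1 kcal/mol from the 17.5 kcal/mol at B3LYP-D3(BJ)/def2-SVP: within that allowance; with nothing added the two barriers lie 0.3 kcal/mol apart; this step is one of the 136 steps counted.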